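Which bonds have to be made and broken in `C[C@:8]1(C2CC2)[CH:7]=[CH:6][CH2:1][S:2]1(=O)=O>>C/[C:8](C1CC1)=[CH:7]/[CH:6]=[CH2:1].O=[S:2]=O`? Start with what breaks: C8-S2 and C1-S2, the two bonds that hold sulfur in the ring. And what is made? No bond appears between atoms that were apart in the reactant, yet three carbon-carbon bonds change: C8-C7 rises to a double bond, C6-C1 rises to a double bond, and C7-C6 drops to a single bond.

Now read the reactant, `C[C@:8]1(C2CC2)[CH:7]=[CH:6][CH2:1][S:2]1(=O)=O`, slowly. It is a five-membered ring of S2, C8, C7, C6 and C1, and S2 carries two oxygens, each drawn with a double bond. What sits on C8? A methyl group and a cyclopropyl group, alongside the ring neighbours S2 and C7. C8 is a stereocentre as drawn. C1, on the other side of S2, is a plain methylene.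

What comes out? Take S2 away with its two oxygens and you hold `O=S=O`, sulfur dioxide. The carbons left behind form an open chain, `[CH2:1]=[CH:6]/[CH:7]=[C:8](/C)C1CC1`, a diene running from C8 through C7 and C6 to C1. C1 is now a methylene end. C8 has three neighbours, the methyl group, the cyclopropyl group and C7, and it is a stereocentre no longer. Across C8-C7, the methyl group and C6 are drawn trans. Do the two groups on C8 take part? Neither has a bond that changes, and the cyclopropyl ring stays closed. You start with one carbon-carbon double bond in the ring and end with two in the chain.

How high is the pass from this ring to the diene and `O=S=O`?

Energies are electronic, at B3LYP-D3(BJ)/def2-SVP; the barrier is counted from the minimum at the reactant end of the path; each number in a solvent rests on single points at the gas-phase geometries and is set against the gas phase; 0.5 kcal/mol or less counts as about the same.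

The calculation finds a barrier of 20.5 kcal/mol in the gas phase.

With the conductor-like model, acetonitrile raises the barrier by 1.4 kcal/mol; toluene raises it by 0.8 kcal/mol.

With SMD, acetonitrile raises the barrier by 1.4 kcal/mol; toluene raises it by 0.4 kcal/mol: the second counts as about the same as in the gas phase.

Which of the two continuum models is used, the conductor-like one or SMD, moves the barrier by no more than 0.5 kcal/mol for either solvent.

By charge is meant the IAO charge.

The labelled atoms are S2 and the ring carbons C8, C7, C6 and C1, and the bonds that change at them are C8-S2 and C1-S2, which break, C8-C7 and C6-C1, which rise to double bonds, and C7-C6, which drops to a single bond.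

Signs aside, the labelled atoms bear 0.59 e less charge at the transition state than at the reactant end of the path.

In every 100 steps computed alike whose labelled atoms bear over 0.10 e less charge, signs aside, at the transition state, acetonitrile in the conductor-like model lowers the barrier in 31, raises it in 31 and leaves it about the same in 38: this step belongs to the 31 with the higher barrier; in SMD acetonitrile raises this step's barrier. With the geometries unchanged, a better level, ωB97M-V/def2-TZVP, gives this step a gas-phase barrier of 34.1 kcal/mol.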